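How does the alpha-oxoketene `COC(=O)CC(=O)C=C=O` add to the alkyne `C#CC`, and how high is the barrier of this step?

In `COC(=O)C[C:5](=[O:8])[CH:10]=[C:1]=[O:9].C[C:7]#[CH:6]>>COC(=O)C[c:5]1[o:8][c:7](C)[cH:6][c:1](=[O:9])[cH:10]1`, C1 is the central carbon of the ketene, double-bonded to O9 and to C10. C10 bears one hydrogen and links C1 to C5, the carbonyl carbon that holds O8. C5 also bears the methylene group of the methyl ester side chain. In the alkyne, C6 is the terminal carbon with its hydrogen, and C7 bears the methyl group. Two bonds form, O8-C7 and C1-C6. The product `COC(=O)C[c:5]1[cH:10][c:1](=[O:9])[cH:6][c:7](C)[o:8]1` has a six-membered ring with one oxygen in it. The ketone group of that ring carries O9. As drawn, from left to right, this step is a [4+2] cycloaddition of an alpha-oxoketene with an alkyne to a 4H-pyran-4-one.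

From these structures the forecaster reasoned that C1 should be strongly electrophilic and the natural site of attack. It expected C6 to be the nucleophilic end of the alkyne, and it expected the methyl group to stabilise the positive character developing on C7. O8 was thought to be only weakly nucleophilic and would have to wait until charge had gathered on C7 before closing. The forecaster concluded that C1-C6 should change before O8-C7. It expected the path to run in two stages, with a downhill ring closure through the carbon-oxygen bond in the second. The forecaster judged that the transition state should be central. It expected the barrier height to come from a balance of a reluctant alkyne and a very reactive ketene.

Barriers are counted from the complex of the two partners; unless something else is named they are given in electronic energy, in the gas phase, at B3LYP-D3(BJ)/def2-SVP. The bond orders are of Wiberg's kind, in the IAO basis and the charges are IAO charges.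

Start with the atom pairs O8-C7 and C1-C6. 1% into the stretch of the path in which the bonds change, the electronic energy at B3LYP-D3(BJ)/def2-SVP in the gas phase stands at 12.2 kcal/mol above the complex of the two partners; O8-C7 is 2.54 Å long (bond order 0.02), C1-C6 is 2.44 Å long (0.09).

Where does the transition state lie? The transition state lies at 31% of the stretch of the path in which the bonds change. The blind forecast that the transition state would be central does not hold: judged by how far the bond changes have come at the transition state, 24% on average (under 40% early, over 60% late), the transition state is early; the per cent of the stretch says where it lies on the way, which is another measure.

The transition state carries a 24.9 kcal/mol barrier in electronic energy above the complex of the two partners at ωB97M-V/def2-TZVP//B3LYP-D3(BJ)/def2-SVP in the gas phase. It also carries a 19.0 kcal/mol barrier in electronic energy above the complex of the two partners at B3LYP-D3(BJ)/def2-SVP in the gas phase. The blind forecast of 22.0 kcal/mol for the barrier in electronic energy above the complex of the two partners at B3LYP-D3(BJ)/def2-SVP in the gas phase came out 3.0 kcal/mol too high.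

Do C1-C6 and O8-C7 change together or one after the other? The blind forecast that C1-C6 would change before O8-C7 along the path holds: along the path C1-C6 changes before O8-C7. C1-C6 is half changed at 40% of the stretch of the path in which the bonds change, and O8-C7 is half changed at 62% of that stretch. As for the shape of the reaction coordinate, the blind forecast that the path would run in two stages does not hold: the path runs in one stage.

Next, the pairs to read are again O8-C7 and C1-C6. 49% into the stretch of the path in which the bonds change, the electronic energy at B3LYP-D3(BJ)/def2-SVP in the gas phase stands at 13.5 kcal/mol above the complex of the two partners; O8-C7 is 2.17 Å long (bond order 0.33), C1-C6 is 1.74 Å long (0.69).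

The point at 49% of that stretch is not the path's end: its energy stands 68.4 kcal/mol above the minimum at the product end of the path. The step as a whole shows a -54.9 kcal/mol reaction energy in electronic energy between the minima at the two ends of the path at B3LYP-D3(BJ)/def2-SVP in the gas phase.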